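Which of these two molecules pays the bill for reaching the transition state? I start from the drawing: `COC(=O)OC[C:9]#[CH:2].C1CO[BH:5]O1>>COC(=O)OC[C:9](=[CH2:2])[B:5]1OCCO1`. As drawn, from left to right, this step is a hydroboration of an alkyne by a free monomeric borane, boron and hydrogen adding to one side over four centres. Partner A is `[CH:2]#[C:9]COC(=O)OC`, which bears C2 and C9, and partner B is `[BH:5]1OCCO1`, which bears B5 and H5.

I read off the structures. C9 and C2 are the two ends of the triple bond. C2 carries a hydrogen of its own. C9 carries a methylene group, and that methylene is tied through oxygen to a carbonate group ending in a methyl. Partner B is a five-membered ring of one boron, two oxygens and two carbons. B5 bears H5 and both ring oxygens. Now the bookkeeping. C9-B5 is a new bond. C2-H5 is a new bond. B5-H5 breaks. That makes two bonds formed and one broken, and the drawing shows C9-C2 triple on the left and double on the right. I hold three questions open. How long are the reacting bonds at the transition state? Which partner gives up charge? How high is the climb?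

I go to the saddle point now. The optimised structure has 1.77 Å for C9-B5 and 1.67 Å for C2-H5 and 1.27 Å for B5-H5 at the transition state. I need the ends of the path for scale. The bond that breaks starts out as B5-H5 at 1.20 Å at the reactant end of the path. The two new bonds end as C9-B5 at 1.56 Å at the product end of the path and C2-H5 at 1.09 Å.

I want a measure of progress next. The bond orders are of Wiberg's kind, in the IAO basis and the charges are IAO charges, at B3LYP-D3(BJ)/def2-SVP. Which new bond has come further, C9-B5 or C2-H5? C9-B5 is further along than C2-H5 at the transition state. In numbers, the bond order of C2-H5 at the transition state, 0.18, is smaller than that of C9-B5, 0.50. Bond by bond, C9-B5 has made 51% of its change in bond order at the transition state. For the new bond to hydrogen, C2-H5 has made 19% of its change in bond order. Then the bond that breaks: B5-H5 has made 32% of its change in bond order. Where does that place the saddle point? On average the three forming and breaking bonds stand at 34% of their change in bond order, and the transition state is early. Does the path pause anywhere? The path has a single stage.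

Now the flow of electrons. Partner A has given up 0.19 e of charge at the transition state, and partner B has taken up 0.19 e of charge at the transition state. I check the alkyne end that takes the hydrogen. I set a charge of -0.21 e on C2 at the reactant end of the path beside a charge of -0.06 e on C2 at the transition state.

That leaves the energy. What follows is electronic energy at ωB97M-V/def2-TZVP on geometries from B3LYP-D3(BJ)/def2-SVP in the gas phase, with each barrier counted from the complex of the two partners, wherever nothing else is named. For this step the calculation gives a barrier that comes to 37.3 kcal/mol above the complex of the two partners, in electronic energy at ωB97M-V/def2-TZVP//B3LYP-D3(BJ)/def2-SVP in the gas phase. Back to my opening question: which partner pays? The electronic distortion energy of partner A at B3LYP-D3(BJ)/def2-SVP in the gas phase, 6.9 kcal/mol, is smaller than that of partner B, 26.7 kcal/mol. The 6.9 kcal/mol of electronic energy to distort partner A, the 26.7 kcal/mol of electronic energy to distort partner B and the electronic interaction energy of -3.5 kcal/mol between them add up to the barrier of 30.1 kcal/mol in electronic energy above the separated molecules at B3LYP-D3(BJ)/def2-SVP in the gas phase. Where does the step end? The path closes with a -47.4 kcal/mol reaction energy between the minima at the two ends of the path, in electronic energy at ωB97M-V/def2-TZVP//B3LYP-D3(BJ)/def2-SVP in the gas phase.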